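How high is the barrier of this step, and how far does that figure move between two kinds of calculation?

Start with what sits at the reacting atoms in `N#C[C:5]#[N+:9][O-:8].COC(=O)[C:4](NC(C)=O)=[CH2:6]>>COC(=O)[C@:4]1(NC(C)=O)[C:5](C#N)=[N:9][O:8][CH2:6]1`: a cyano group on C5, and a methyl ester group and an acetamido group, both on C4. As drawn, from left to right, this step is a 1,3-dipolar cycloaddition of a nitrile oxide to an alkene.

Take the nitrile oxide `N#C[C:5]#[N+:9][O-:8]` along its chain. C5 carries the cyano group and is joined to N9 by a triple bond. N9 has a formal positive charge and is bonded to O8, which has a formal negative charge. The alkene `[CH2:6]=[C:4](NC(C)=O)C(=O)OC` has its double bond between C4 and C6. C6 is a methylene end with two hydrogens, and C4 carries no hydrogen: its two substituents are the ester group, attached through its carbonyl carbon, and the acetamido group, attached through its nitrogen, which keeps one hydrogen.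

Two bonds form. The new bond C5-C4 links the carbon end of the nitrile oxide to the substituted carbon of the alkene, and the new bond O8-C6 links the oxygen end to the methylene end. C4-C6 drops to a single bond, and C5-N9 drops to a double bond. N9 and O8 stay bonded to each other, and their formal charges are gone.

The product `COC(=O)[C@@:4]1(NC(C)=O)[CH2:6][O:8][N:9]=[C:5]1C#N` has one new ring of five atoms. C4 is now a stereocentre, drawn with one configuration, and bears the ester and acetamido groups along with its two ring neighbours.

Electronic energies in the gas phase, barriers from the separated molecules; both levels on geometries from B3LYP-D3(BJ)/def2-SVP. -4.1 kcal/mol: by so much this step's barrier moves from M06-2X/def2-TZVP, 19.3 kcal/mol, to ωB97M-V/def2-TZVP, 15.2 kcal/mol. Of its class 1,453 steps are computed alike: for them that move has a median of -3.1 kcal/mol, and eight of ten lie between -3.7 kcal/mol and -2.2 kcal/mol: this step lies under the lower end of that span. What to allow for on a next step of this class computed alike: 0.9 kcal/mol around the barrier at M06-2X/def2-TZVP with the class's median added, as in eight of ten or more of these steps. On this step itself 19.3 kcal/mol with the median added gives 16.2 kcal/mol, 1.0 kcal/mol from the 15.2 kcal/mol at ωB97M-V/def2-TZVP: outside that allowance.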